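The trifluoromethyl member: `COC(=O)[C:2]1=[C:8](C(F)(F)F)[N:1](C)[C:10](=[O:6])[C:9]1=O>>COC(=O)[C:2](/[C:8](C(F)(F)F)=[N:1]/C)=[C:9]=O.[C-:10]#[O+:6]`

The 3-fluorophenyl member: `COC(=O)[C:2]1=[C:8](c2cccc(F)c2)[N:1](C)[C:10](=[O:6])[C:9]1=[O:3]>>COC(=O)[C:2](/[C:8](c1cccc(F)c1)=[N:1]/C)=[C:9]=[O:3].[C-:10]#[O+:6]`

As drawn, from left to right, either reaction is a loss of carbon monoxide from a pyrrole-2,3-dione to an imidoylketene.

The single change between the two: C8 carries a trifluoromethyl group in the trifluoromethyl member and a 3-fluorophenyl group in the 3-fluorophenyl member; every other atom is the same. Each reactant has a five-membered ring. Going round it: N1, C10, C9, C2, C8, back to N1. N1 carries a methyl group. C10 and C9 are neighbouring carbonyl carbons, with O6 on C10. C2 carries the methyl ester group, and C2 and C8 share the ring's carbon-carbon double bond.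

Two bonds break, the same two in both members: N1-C10 and C10-C9. No bond forms between atoms that were apart. C2-C8 drops to a single bond, N1-C8 rises to a double bond, C9-C2 rises to a double bond, and C10-O6 rises to a triple bond.

The changed group sits on C8. C8 is in neither breaking bond, but it is directly bonded to N1, which loses its bond to C10, and it is an end of both C2-C8 and N1-C8.

One product is carbon monoxide, made of C10 and O6. The other is an open chain: C2 carries the ester group, C9 with its oxygen forms the ketene end, and C8 keeps the changed group as the imine carbon, double-bonded to N1 with its methyl group.

The numbers compared are electronic energies at B3LYP-D3(BJ)/def2-SVP; two barriers that lie 1.0 kcal/mol or less apart count as too close to call; the geometries come from the gas phase for both media; the two barriers have the same kind of zero: the reactant at its lowest located minimum.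

In the gas phase the calculation gives 43.3 kcal/mol for the trifluoromethyl member and 45.4 kcal/mol for the 3-fluorophenyl member, a gap of 2.1 kcal/mol with the trifluoromethyl member as the lower.

In a conductor-like polarizable continuum model of toluene, the trifluoromethyl member has a barrier of 45.3 kcal/mol and the 3-fluorophenyl member one of 48.5 kcal/mol; the gap is 3.2 kcal/mol, and the lower barrier is the trifluoromethyl member's.

The change from the gas phase to the conductor-like model of toluene moves the trifluoromethyl member's barrier by +2.0 kcal/mol and the 3-fluorophenyl member's by +3.1 kcal/mol; the gap between the two, counted as the 3-fluorophenyl member's barrier less the trifluoromethyl member's, changes from +2.1 kcal/mol to +3.2 kcal/mol, by 1.1 kcal/mol.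

Among 252 counted pairs that 158 reactions of the class form, by size, the median move is 2.8 kcal/mol for a barrier and 0.3 kcal/mol for a gap, and eight gaps of ten move by 0.7 kcal/mol or less; of the 186 pairs whose gap is called in the gas phase, the order in the conductor-like model of toluene is the same in 181, the reverse in none and too close to call in 5; this pair is one of those counted.

When a further pair of the class is taken up, take the gap in the gas phase as the estimate of the gap in the conductor-like model of toluene, usually to within 0.7 kcal/mol; the barriers themselves move at least twice as far: 2.8 kcal/mol in the median against 0.3 kcal/mol; none of these numbers says how accurate the continuum model is.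

Worked on this pair: a move of 1.1 kcal/mol, beyond the allowance of 0.7 kcal/mol; and the order stands: the lower barrier is the trifluoromethyl member's in the gas phase and in the conductor-like model of toluene.

How often such an estimate holds was counted on some computed cases of the class; for further cases it may hold less often.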